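`COC(=O)C[C:5]#[C:2][C:4](C)(C)[O:1][S:9]C`

C4 carries two methyl groups and O1, and O1 is bonded to S9, which carries a methyl group of its own. C2 is the alkyne carbon next to C4. C5 is the other alkyne carbon, and it carries a methylene group with a methyl ester on it. The step is drawn as `COC(=O)C[C:5]#[C:2][C:4](C)(C)[O:1][S:9]C>>COC(=O)C[C:5](=[C:2]=[C:4](C)C)[S@:9](C)=[O:1]`. As drawn, from left to right, this step is a [2,3]-sigmatropic rearrangement of a propargylic sulfenate to an allenyl sulfoxide.

Which bonds have to change between the two sides? C5-S9 forms and C4-O1 breaks. C2-C4 rises to a double bond, and O1-S9 rises to a double bond, with S9 now a sulfoxide sulfur bearing O1 and its methyl group. On the right, C5 holds the methylene group, S9 and a double bond to C2, so C5, C2 and C4 make up an allene. The two methyl groups stay on C4.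

Where do the reacting atoms stand at the saddle point? They form a ring of five atoms: C5, C2, C4, O1 and S9. The saddle point and the minima on both sides were optimised at B3LYP-D3(BJ)/def2-SVP in the gas phase, and every other level named here is a single point on those geometries.

How high is the barrier, and how far does its number differ from level to level? Energies are given in electronic energy at B3LYP-D3(BJ)/def2-SVP in the gas phase and a barrier is counted from the reactant at its lowest located minimum, unless something else is named.

Take the shifts before the barriers, starting with another basis set. With B3LYP-D3(BJ)/def2-SVP as the reference, B3LYP-D3(BJ)/6-31G(d)//B3LYP-D3(BJ)/def2-SVP gives a barrier, counted from the reactant at its lowest located minimum, that is 1.5 kcal/mol lower, in electronic energy in the gas phase. Next comes another functional on the basis set of the geometry's own level. With B3LYP-D3(BJ)/def2-SVP as the reference, PBE0-D3(BJ)/def2-SVP//B3LYP-D3(BJ)/def2-SVP gives a barrier, counted from the reactant at its lowest located minimum, that is 1.6 kcal/mol higher, in electronic energy in the gas phase. The third level has both another functional and another basis set. With B3LYP-D3(BJ)/def2-SVP as the reference, M06-2X/6-31G(d)//B3LYP-D3(BJ)/def2-SVP gives a barrier, counted from the reactant at its lowest located minimum, that is 8.2 kcal/mol higher, in electronic energy in the gas phase.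

What, then, are the barriers themselves, in the same order of levels? The calculation assigns the step a barrier that comes to 19.1 kcal/mol in electronic energy above the reactant at its lowest located minimum at B3LYP-D3(BJ)/def2-SVP in the gas phase. Beside it stands a barrier that comes to 17.6 kcal/mol in electronic energy above the reactant at its lowest located minimum at B3LYP-D3(BJ)/6-31G(d)//B3LYP-D3(BJ)/def2-SVP in the gas phase. Then comes a barrier that comes to 20.7 kcal/mol in electronic energy above the reactant at its lowest located minimum at PBE0-D3(BJ)/def2-SVP//B3LYP-D3(BJ)/def2-SVP in the gas phase. The list closes with a barrier that comes to 27.3 kcal/mol in electronic energy above the reactant at its lowest located minimum at M06-2X/6-31G(d)//B3LYP-D3(BJ)/def2-SVP in the gas phase.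

What separates the two ends of the step, the alkyne on the left and the allene on the right? The step carries a reaction energy that comes to 3.7 kcal/mol in electronic energy between the reactant and the product, each at its lowest located minimum at B3LYP-D3(BJ)/def2-SVP in the gas phase. Beside it stands a reaction energy that comes to 0.9 kcal/mol in electronic energy between the reactant and the product, each at its lowest located minimum at B3LYP-D3(BJ)/6-31G(d)//B3LYP-D3(BJ)/def2-SVP in the gas phase. Then comes a reaction energy that comes to 2.5 kcal/mol in electronic energy between the reactant and the product, each at its lowest located minimum at PBE0-D3(BJ)/def2-SVP//B3LYP-D3(BJ)/def2-SVP in the gas phase. The list closes with a reaction energy that comes to 7.7 kcal/mol in electronic energy between the reactant and the product, each at its lowest located minimum at M06-2X/6-31G(d)//B3LYP-D3(BJ)/def2-SVP in the gas phase. Outside that comparison, ωB97M-V/def2-TZVP, which benchmarks usually find more accurate, gives this step a barrier of 21.2 kcal/mol and a reaction energy of -3.3 kcal/mol on the same geometries. In electronic energy the step is therefore downhill, not uphill.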